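The groups on the reacting atoms can be read off the step as drawn: `C[CH:5](N)[NH:3][CH:2](C)[CH:8](O)O>>C/[C:5](N)=[NH+:3]\[CH-:2]C.O[CH2:8]O`. A carbon-hydrogen bond forms, a carbon-carbon bond breaks, a carbon-hydrogen bond breaks and a carbon-nitrogen single bond becomes a double bond: this step and the other members of its class, steps that start from one molecule, taken from two public data sets and computed anew, share this pattern of bonds. Of a structure only the changing bonds, and which of them have an atom in common, decide on membership; 10 non-hydrogen atoms is the largest member's size.

The reactant is one open-chain molecule built round the secondary amine nitrogen N3, which carries one hydrogen and links two carbons, C5 and C2. C5 bears a methyl group, an amino group and the hydrogen H5. C2 bears a methyl group, one hydrogen and the carbon C8. C8 bears two hydroxyl groups and one hydrogen. Along the chain, C5 and C8 are separated by N3 and C2. H5 is bonded to C5 in the reactant and to C8 in the product: C5-H5 breaks and C8-H5 forms. C8-C2 breaks in the same step, which cuts the molecule in two. The fragment holding C8 is methanediol, whose carbon now carries two hydrogens, the former H5 among them, beside its two hydroxyl groups. The other fragment holds C5, N3 and C2, and it is drawn with a double bond from C5 to N3, a formal positive charge on N3 and a formal negative charge on C2.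

The two barriers told here count from the minimum at the reactant end of the path; in this class one molecule passes through the saddle point; all at B3LYP-D3(BJ)/def2-SVP, geometries and harmonic frequencies too, as an ideal gas at 298.15 K and 1 atm. To the electronic barrier are added the changes in zero-point energy and thermal enthalpy and the entropy term, which is minus the temperature times the change in entropy. This step's barrier goes from 89.2 kcal/mol in electronic energy to 82.4 kcal/mol in free energy: by -6.8 kcal/mol. The entropy term alone comes to -1.3 kcal/mol: a single molecule keeps its translation and nearly all its rotation on the way to the saddle point. Counted over 69 of the class's steps, the correction has a median of -6.3 kcal/mol; the middle four fifths reach from -7.3 kcal/mol to -4.1 kcal/mol; the step told here lies inside that range. A margin of 2.2 kcal/mol around the electronic barrier less 6.3 kcal/mol took in at least four in five of these steps: keep it for a further step. Checked on this step itself: 82.9 kcal/mol from the rule, 82.4 kcal/mol from the calculation, a distance of 0.5 kcal/mol, inside the margin.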